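Start with the groups at the reacting atoms, which you can read straight off the drawing: `C[N-:8][N+:1]#[C:4]C(F)(F)F.CN(C)[C:7]#[N:3]>>CN(C)[c:7]1[n:8](C)[n:1][c:4](C(F)(F)F)[n:3]1`. The step drawn here, read from left to right, is a 1,3-dipolar cycloaddition of a nitrile imine to a cyano group. What sits at the two ends of the nitrile imine? N8 carries a methyl group and the negative formal charge, and C4 carries a trifluoromethyl group; between them stands N1, with the positive formal charge and a triple bond to C4. And what does the partner bring? Its cyano group has C7 triple-bonded to N3, and C7 bears a dimethylamino group. Which atoms meet? Read the product and you find C4 joined to N3 and N8 joined to C7, so two bonds form: C4-N3 and N8-C7. What becomes of the two triple bonds? C4-N1 and N3-C7 each drop to a ring bond of the product. That product is a neutral five-membered triazole ring, running N8, N1, C4, N3, C7 and back to N8, and you will find no formal charge left in it. The zero of every barrier is the separated molecules; every structure stays as optimised in the gas phase; a solvent model changes the energy alone; all barriers rest on electronic energies from B3LYP-D3(BJ)/def2-SVP. This step's barrier is 2.4 kcal/mol in the gas phase and 6.1 kcal/mol in a conductor-like polarizable continuum model of acetonitrile, a shift of +3.7 kcal/mol with the change of medium. In the class as counted, 48 steps, the median shift of the barrier is +3.7 kcal/mol; eight of ten lie between +2.2 kcal/mol and +4.7 kcal/mol; this step, itself counted, lies within that span. When a further step of the class is taken up, add 3.7 kcal/mol to its barrier in the gas phase to estimate the one in the conductor-like model of acetonitrile, the margin being 1.5 kcal/mol, the span's greatest distance from the median; the margin tells how well the one medium's barrier can stand in for the other's, nothing on the continuum model's accuracy. For the step at hand, 2.4 kcal/mol plus 3.7 kcal/mol gives 6.1 kcal/mol, the very value computed in the conductor-like model of acetonitrile, to the tenth; had nothing been added, 3.7 kcal/mol would lie between the two.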